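`COC(=O)c1ccc([N:5]([SiH3:7])[C:6](C)=[O:8])cc1`

The nitrogen N5 carries three groups: the silyl group with Si7, a benzene ring and the acyl carbon C6. The ring bears a methyl ester group para to N5. C6 holds a methyl group and is double-bonded to O8, and O8 stands two bonds from N5. The reaction as drawn is `COC(=O)c1ccc([N:5]([SiH3:7])[C:6](C)=[O:8])cc1>>COC(=O)c1ccc(/[N:5]=[C:6](\C)[O:8][SiH3:7])cc1`. As drawn, from left to right, this step is a 1,3-shift of a silyl group from nitrogen to oxygen.

Si7-O8 forms and Si7-N5 breaks. In the same step, N5-C6 rises to a double bond and C6-O8 drops to a single bond. On the right of the arrow, N5 holds the ring and C6, and O8 holds C6 and Si7.

From these structures one would expect Si7 to bridge N5 and O8 at a single saddle. The forecaster reasoned that silicon would tolerate being partly bonded to both atoms at once. It thought that the ester group would pull electron density from N5 and weaken Si7-N5. The forecaster pictured a stretched Si7-N5 at the saddle while Si7-O8 was still forming. The forecaster concluded that Si7-N5 would change before Si7-O8 along the path. The transition state should be central. No intermediate should intervene, and the path should run in one stage. Last, the forecaster inferred a barrier height from the tolerant silicon and the weakened bond.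

Turning to the calculation, unless something else is named, an energy here is an electronic energy at B3LYP-D3(BJ)/def2-SVP in the gas phase, and a barrier is counted from the minimum at the reactant end of the path. Bond orders are Wiberg bond orders in the IAO basis. Take Si7 with its neighbours N5 and O8: 25% into the stretch of the path in which the bonds change, the electronic energy at B3LYP-D3(BJ)/def2-SVP in the gas phase stands at 7.0 kcal/mol above the minimum at the reactant end of the path; Si7-O8 is 2.12 Å long (bond order 0.25), Si7-N5 is 1.91 Å long (0.65).

Where does the transition state lie? The transition state lies at 43% of the stretch of the path in which the bonds change. The blind forecast that the transition state would be central holds: judged by how far the bond changes have come, the transition state is central.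

How high does the saddle stand? The profile shows a barrier of 11.7 kcal/mol in electronic energy above the minimum at the reactant end of the path at B3LYP-D3(BJ)/def2-SVP in the gas phase. Beside it stands a barrier of 10.3 kcal/mol in electronic energy above the minimum at the reactant end of the path at ωB97M-V/def2-TZVP//B3LYP-D3(BJ)/def2-SVP in the gas phase. As for that height, the blind forecast of 25.0 kcal/mol for the barrier in electronic energy above the minimum at the reactant end of the path at B3LYP-D3(BJ)/def2-SVP in the gas phase lies 13.3 kcal/mol over the calculated value.

Do Si7-N5 and Si7-O8 change together, or one after the other? Si7-O8 reaches half of its change at 39% of the stretch of the path in which the bonds change. Si7-N5 reaches half of its change at 46% of that stretch. The blind forecast that Si7-N5 would change before Si7-O8 along the path has the numbers leaning against it: they put Si7-O8 ahead, though not by enough on every measure for a firm call.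

Turning to the shape of the profile: the forecast that the path would run in one stage holds: the path runs in one stage.

Return to Si7 and the atoms O8 and N5: 75% into the stretch of the path in which the bonds change, the electronic energy at B3LYP-D3(BJ)/def2-SVP in the gas phase stands at 6.4 kcal/mol above the minimum at the reactant end of the path; Si7-O8 is 1.77 Å long (bond order 0.65), Si7-N5 is 2.34 Å long (0.20).

At 75% of that stretch the path is not yet at its end: the energy there lies 4.5 kcal/mol above the minimum at the product end of the path. The calculation gives a reaction energy in electronic energy between the minima at the two ends of the path at B3LYP-D3(BJ)/def2-SVP in the gas phase that comes to 1.9 kcal/mol.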